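`C[C:9]([CH3:8])=[CH:7][CH-:4][N+:1]#[C:5]c1cccc(F)c1`

H8-C5 forms and H8-C8 breaks in `C[C:9]([CH3:8])=[CH:7][CH-:4][N+:1]#[C:5]c1cccc(F)c1>>C[C:9](=[CH2:8])/[CH:7]=[CH:4]\[N:1]=[CH:5]\c1cccc(F)c1`. The step drawn here, read from left to right, is a [1,6] shift of hydrogen from a methyl group, cis to the dipole on the far carbon of the vinyl group, to the nitrile carbon of a C-vinyl nitrile ylide, giving a 2-azatriene. Walk the chain: C8, C9, C7, C4, N1, C5, six heavy atoms, and H8 travels from one end of it to the other. C8 is a methyl carbon on C9, and C5 carries the fluorophenyl ring. The bonds between those ends get rewritten too. C8-C9 rises to a double bond, C7-C4 rises to a double bond, C9-C7 drops to a single bond, and N1-C5 drops from a triple to a double bond. The drawing has a negative charge on C4 and a positive one on N1, and the product as drawn carries neither charge. So a species with separated formal charges goes over to a neutral one by moving one hydrogen and shifting bonds along the chain.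

Open questions for later me: how high is the saddle point on the way there? Counted from where? Does the answer shift with the method on the same geometries, and with a solvent model around the molecule? And where does the product stand in energy against the reactant?

Conventions, to keep straight later: unless the sentence names something else, read every energy as electronic energy at ωB97M-V/def2-TZVP on geometries from B3LYP-D3(BJ)/def2-SVP in the gas phase and every barrier as measured from the reactant at its lowest located minimum. The height of the saddle point, then, is a 15.4 kcal/mol barrier in electronic energy above the reactant at its lowest located minimum at ωB97M-V/def2-TZVP//B3LYP-D3(BJ)/def2-SVP in the gas phase. The path has its own starting point as well, and from there the calculation finds a 13.7 kcal/mol barrier in electronic energy above the minimum at the reactant end of the path at ωB97M-V/def2-TZVP//B3LYP-D3(BJ)/def2-SVP in the gas phase.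

Next question: the level, with the structures kept fixed. On the geometries optimised at B3LYP-D3(BJ)/def2-SVP, the saddle point's and those of the minima on both sides, the barrier in electronic energy above the reactant at its lowest located minimum in the gas phase comes to 12.5 kcal/mol at B3LYP-D3(BJ)/def2-SVP, 12.7 kcal/mol at B3LYP-D3(BJ)/6-31G(d), 15.0 kcal/mol at M06-2X/6-31G(d), 13.2 kcal/mol at ωB97X-D/def2-SVP and 15.4 kcal/mol at ωB97M-V/def2-TZVP. Now each shift against the level of the geometries, one at a time. To begin with, from B3LYP-D3(BJ)/def2-SVP to B3LYP-D3(BJ)/6-31G(d)//B3LYP-D3(BJ)/def2-SVP the barrier, counted from the reactant at its lowest located minimum, moves by 0.2 kcal/mol: the two values count as about the same; both barriers are in electronic energy in the gas phase. Next, from B3LYP-D3(BJ)/def2-SVP to M06-2X/6-31G(d)//B3LYP-D3(BJ)/def2-SVP the barrier, counted from the reactant at its lowest located minimum, rises by 2.5 kcal/mol; both barriers are in electronic energy in the gas phase. And from B3LYP-D3(BJ)/def2-SVP to ωB97X-D/def2-SVP//B3LYP-D3(BJ)/def2-SVP the barrier, counted from the reactant at its lowest located minimum, moves by 0.7 kcal/mol: the two values count as about the same; both barriers are in electronic energy in the gas phase.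

Last come the solvent shifts, two models for each of two solvents. Going from the gas phase to a conductor-like polarizable continuum model of toluene at B3LYP-D3(BJ)/def2-SVP, in electronic energy, moves the barrier, counted from the reactant at its lowest located minimum, by 0.7 kcal/mol: the two values count as about the same. With the other model, going from the gas phase to the SMD (solvation model based on density) continuum model of toluene at B3LYP-D3(BJ)/def2-SVP, in electronic energy, raises the barrier, counted from the reactant at its lowest located minimum, by 1.2 kcal/mol. For the second solvent, going from the gas phase to a conductor-like polarizable continuum model of acetonitrile at B3LYP-D3(BJ)/def2-SVP, in electronic energy, raises the barrier, counted from the reactant at its lowest located minimum, by 1.2 kcal/mol. Its other model gives this: going from the gas phase to the SMD (solvation model based on density) continuum model of acetonitrile at B3LYP-D3(BJ)/def2-SVP, in electronic energy, raises the barrier, counted from the reactant at its lowest located minimum, by 1.9 kcal/mol.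

Now the end of the path. The step shows a -23.9 kcal/mol reaction energy in electronic energy between the minima at the two ends of the path at ωB97M-V/def2-TZVP//B3LYP-D3(BJ)/def2-SVP in the gas phase. The step carries a -18.8 kcal/mol reaction energy in electronic energy between the minima at the two ends of the path at B3LYP-D3(BJ)/def2-SVP in the gas phase.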